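How far has the ring gone towards losing dinitrogen by the time the alkyne carbons have reached it? The step is drawn as `COC(=O)[c:4]1nc[cH:2][n:6][n:9]1.CC[C:5]#[CH:1]>>CC[c:5]1[c:4](C(=O)OC)nc[cH:2][cH:1]1.[N:6]#[N:9]`. The step drawn here, read from left to right, is a Diels-Alder reaction of a triazine or pyridazine with an alkyne in which dinitrogen leaves in the same kinetic step. From the saddle point the path followed at this level leads down to the aromatic ring and dinitrogen and passes the bicyclic adduct's geometry without stopping at a minimum. Here partner A is `COC(=O)[c:4]1nc[cH:2][n:6][n:9]1`, which bears C2, C4, N6 and N9, and partner B is `[CH:1]#[C:5]CC`, which bears C1 and C5.

Partner A is built on a six-membered ring with three nitrogen atoms. In that ring, N6 and N9 are bonded to each other, C4 carries the ester group and is bonded to N9, and C2 carries a hydrogen and is bonded to N6. C4 and C2 stand opposite each other in the ring, and these are the two carbons that the alkyne must bridge. In partner B, C1 carries a hydrogen and C5 carries the ethyl group. Two bonds form, C4-C5 and C2-C1, and two break, C4-N9 and N6-C2. N9 and N6 stay bonded to each other and depart as `N#N`. What remains is `CCc1cccnc1C(=O)OC`, again a six-membered ring, now with one nitrogen atom and with the ester and ethyl groups on neighbouring carbons.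

One new bond joins the two substituted carbons, the other joins two carbons bearing hydrogen: do they grow at one pace? Do the ring bonds give way while the new bonds are still long, or only once they are short?

The optimised saddle point has C4-C5 at 2.36 Å and C2-C1 at 2.04 Å and C4-N9 at 1.38 Å and N6-C2 at 1.39 Å at the transition state. For the two ring bonds, the starting values are a C4-N9 distance of 1.33 Å at the reactant end of the path and an N6-C2 distance of 1.33 Å. A second measure of each bond is its order. Here, by bond order is meant the Wiberg bond order in the IAO basis, by charge the IAO charge, at B3LYP-D3(BJ)/def2-SVP. Of the new bonds, the bond order of C4-C5 at the transition state, 0.26, is smaller than that of C2-C1, 0.41. In the ring, the bond order of C4-N9 at the transition state, 1.24, and that of N6-C2, 1.23, are about the same. Where does that place the structure between the two ends? On average the four forming and breaking bonds stand at 20% of their change in bond order at the transition state, and this is an early transition state.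

What is the sequence along the path? Along the path C4-C5 changes before C4-N9, and along the path C2-C1 changes before N6-C2. Along the path N6-C2 and C4-N9 change together, and the path runs in two stages through a single transition state, with no minimum between them.

Which partner supplies electrons on the way to this structure? Partner B has given up 0.11 e of charge at the transition state, and partner A has taken up 0.11 e of charge at the transition state. What do the frontier orbitals of the separate partners offer? The gap from the HOMO of partner B to the LUMO of partner A at B3LYP-D3(BJ)/def2-SVP, 4.8 eV, is smaller than the gap from the HOMO of partner A to the LUMO of partner B at B3LYP-D3(BJ)/def2-SVP, 7.8 eV.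

How high is the climb to the saddle point? Energies are given in electronic energy at ωB97M-V/def2-TZVP//B3LYP-D3(BJ)/def2-SVP in the gas phase, unless something else is named, and a barrier is counted from the separated molecules. The calculation gives a 21.3 kcal/mol barrier at ωB97M-V/def2-TZVP//B3LYP-D3(BJ)/def2-SVP in the gas phase, in electronic energy, above the separated molecules. What does it cost to bend each partner into shape, and what does their contact return? The 21.3 kcal/mol of electronic energy to distort partner A, the 13.0 kcal/mol of electronic energy to distort partner B and the electronic interaction energy of -17.9 kcal/mol between them add up to the barrier of 16.4 kcal/mol in electronic energy above the separated molecules at B3LYP-D3(BJ)/def2-SVP in the gas phase.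

Where does the step end? The computed step closes with a reaction energy of -103.7 kcal/mol at ωB97M-V/def2-TZVP//B3LYP-D3(BJ)/def2-SVP in the gas phase, in electronic energy, between the separate, relaxed molecules of the two sides.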